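`C[C:6](C)=[O+:3][O-:4].C[OH:8]`

C6-O8 and O4-H8 have to be made, and O8-H8 has to be broken, in `C[C:6](C)=[O+:3][O-:4].C[OH:8]>>C[C:6](C)([O:3][OH:4])[O:8]C`. As drawn, from left to right, this step is an addition of the O-H bond of a single water or alcohol molecule across a carbonyl oxide, computed in the gas phase.

What is the carbonyl oxide here? Its C6 carries two methyl groups and a double bond to O3. O3 bears the positive formal charge and is bonded to O4, which bears the negative one.

What is the alcohol? It is methanol, with one methyl group and H8 on O8.

What happens between C6 and O3? C6-O3 drops to a single bond, and the formal charges on O3 and O4 are gone.

What does the product look like? It is one neutral molecule in which C6 has four single bonds: to two methyl carbons, to O3 and to O8. O8 and its methyl group form a methoxy group on C6. O4 carries the former H8, and with O3 it forms a hydroperoxy group on the same carbon.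

Each reaction energy is taken between the separate, relaxed molecules of the two sides; both levels are run on one set of geometries, from B3LYP-D3(BJ)/def2-SVP; electronic energies in the gas phase are used throughout.

The reaction energy of this step is -45.7 kcal/mol at M06-2X/def2-TZVP, -43.8 kcal/mol at ωB97M-V/def2-TZVP; that is a shift of +1.9 kcal/mol.

For this class (95 counted steps), the median shift is +1.6 kcal/mol and eight of ten fall between +0.5 kcal/mol and +2.2 kcal/mol; this step is among those counted and lies inside that span.

For a further step in this class, add 1.6 kcal/mol to the value at M06-2X/def2-TZVP, and the result estimates its reaction energy at ωB97M-V/def2-TZVP, give or take 1.1 kcal/mol, that span's farthest reach from its median; the margin is on the shift between the two levels alone, not on how accurate either level is.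

This step by the rule: -45.7 kcal/mol plus 1.6 kcal/mol comes to -44.1 kcal/mol; at ωB97M-V/def2-TZVP the calculation gives -43.8 kcal/mol, 0.3 kcal/mol away, inside the margin.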